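Look with me at which groups sit on the reacting atoms in `COc1ccc([CH:1]=[N+:3]=[N-:5])cc1.C[C:7]#[CH:9]>>COc1ccc([C@H:1]2[N:3]=[N:5][C:7](C)=[CH:9]2)cc1`. C1 carries one hydrogen and a benzene ring, and that ring has a methoxy group para to C1. C7 carries a methyl group, and C9 carries one hydrogen. The step drawn here, read from left to right, is a 1,3-dipolar cycloaddition of a diazo compound to an alkyne.

What is each molecule, then? The diazo compound is `COc1ccc([CH:1]=[N+:3]=[N-:5])cc1`. You can read a chain of three atoms in it, C1, N3 and N5, with a formal plus charge on N3 and a formal minus charge on N5. The alkyne is `[CH:9]#[C:7]C`, and its triple bond runs between C7 and C9. C9 is the terminal carbon, and C7 is the carbon with the methyl group.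

Which atoms meet? Take the carbon end of the chain. C1 meets C9, and C1-C9 forms. Now take the nitrogen end. N5 meets C7, and N5-C7 forms. That makes two new bonds, and you will find no bond that breaks as drawn. What happens to the bonds already there? C1-N3 drops to a single bond, and C9-C7 drops to a double bond. At the saddle point, the reacting atoms form a ring of five atoms.

And what do you get? The product is `COc1ccc([C@@H:1]2[CH:9]=[C:7](C)[N:5]=[N:3]2)cc1`, a neutral ring of five atoms closed by the two new bonds. It holds a double bond between N3 and N5 and another between C7 and C9. C1 now bears its hydrogen, the benzene ring, N3 and C9, and it is drawn as a stereocentre.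

Geometries from B3LYP-D3(BJ)/def2-SVP; on them electronic energies in the gas phase, barriers from the separated molecules. At B3LYP/def2-SVP this step's barrier is 19.5 kcal/mol, at B3LYP-D3(BJ)/def2-SVP 13.5 kcal/mol: a move by -6.0 kcal/mol. For that change the class's median is -7.9 kcal/mol over 226 steps computed alike; eight of ten lie between -9.7 kcal/mol and -6.2 kcal/mol; this step lies over the upper end of that span. Add the class's median to a barrier at B3LYP/def2-SVP: in eight of ten or more of these steps the sum lay within 1.8 kcal/mol of the barrier at B3LYP-D3(BJ)/def2-SVP; on a next step of the class allow for as much. On this step itself 19.5 kcal/mol with the median added gives 11.6 kcal/mol, 1.9 kcal/mol from the 13.5 kcal/mol at B3LYP-D3(BJ)/def2-SVP: outside that allowance.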